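`c1cncc([N+:7]([CH-:8][CH:9]=[CH2:1])=[CH2:5])c1`

Which bonds have to be made and which broken among N7, C8, C9, C1 and C5 in `c1cncc([N+:7]([CH-:8][CH:9]=[CH2:1])=[CH2:5])c1>>c1cncc([N:7]2[CH:8]=[CH:9][CH2:1][CH2:5]2)c1`?

The step drawn here, read from left to right, is a 1,5-electrocyclisation of a C-vinyl azomethine ylide.

The one new bond is C5-C1, and no bond breaks outright, as neither an atom nor a group leaves. N7-C5 drops to a single bond, C9-C1 drops to a single bond, and C8-C9 rises to a double bond. The reactant is an open chain that is neutral overall and carries two formal charges. N7 bears the positive charge and has three carbon partners: C5 by a double bond, C8 by a single bond, and a carbon of the pyridine ring, meta to the ring nitrogen. C8 bears the negative charge and one hydrogen, and it is joined to C9, whose double bond runs to C1. C5 and C1 are the two ends of the chain, each a methylene carbon with two hydrogens and no other substituent. The product carries no formal charge and contains a five-membered ring, whose nitrogen bears the pyridine ring. In that product, C8 and C9 are the carbons of the double bond, each with one hydrogen, and C1 and C5 are neighbouring methylene carbons.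

Both levels are run on one set of geometries, from B3LYP-D3(BJ)/def2-SVP; all energies are electronic energies in the gas phase; reaction energies are differences between the reactant and the product, each at its lowest located minimum. From M06-2X/def2-TZVP to ωB97M-V/def2-TZVP this step's reaction energy goes from -46.7 kcal/mol to -49.2 kcal/mol; the shift is -2.5 kcal/mol. Within the class, over 124 counted steps, the same change of level shifts the reaction energy by -3.5 kcal/mol in the median, by -4.4 kcal/mol to -2.1 kcal/mol in eight of ten; this step is among those counted and lies inside that span. For a further step in this class, the reaction energy at ωB97M-V/def2-TZVP is estimated as the one at M06-2X/def2-TZVP less 3.5 kcal/mol, usually to within 1.4 kcal/mol, that span's farthest reach from its median; the margin tells how well the one level can stand in for the other in this class, not how accurate either is. Worked on this step, -46.7 kcal/mol less 3.5 kcal/mol makes -50.2 kcal/mol; the calculation at ωB97M-V/def2-TZVP has -49.2 kcal/mol; the difference, 1.0 kcal/mol, is inside the margin.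

How often such an estimate holds was counted on some computed cases of the class; for further cases it may hold less often.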